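`C/[N:3]=[N+:9](\C)[N-:5]C(=O)C(F)(F)F.c1coc([C:2]#[CH:7])c1>>C[N:3]1[N:9](C)[N:5](C(=O)C(F)(F)F)[CH:7]=[C:2]1c1ccco1`

`COC(=O)[N-:5]/[N+:9](C)=[N:3]/C.c1coc([C:2]#[CH:7])c1>>COC(=O)[N:5]1[N:9](C)[N:3](C)[C:2](c2ccco2)=[CH:7]1`

Read from left to right, both reactions drawn here are of one class: each is a 1,3-dipolar cycloaddition of an azimine to an alkyne.

Same in the trifluoroacetyl member and the methoxycarbonyl member: the alkyne, a furan ring with an ethynyl group on the carbon next to the ring oxygen. C2 is the alkyne carbon bonded to the furan; C7 is the terminal alkyne carbon, carrying its hydrogen. Also the same is the azimine's row of three nitrogens, N3, N9 and N5. N3 carries a methyl group and is double-bonded to N9. N9 carries the other methyl group and the formal positive charge. N5 carries the formal negative charge and the one group that differs.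

Two bonds form in both reactions, N3-C2 and N5-C7, so the two ends of the nitrogen row close onto the two alkyne carbons. N3-N9 drops to a single bond, and C2-C7 drops from a triple to a double bond. No bond breaks outright.

The changed group sits directly on N5, an atom that takes on a new bond. Each version joins N5 through its carbonyl carbon. That carbon carries a trifluoromethyl group in the trifluoroacetyl member and a methoxy group in the methoxycarbonyl member.

Each product is a five-membered ring of N3, N9, N5, C7 and C2, with the azimine's formal charges gone and the C2-C7 double bond inside the ring. Methyl groups stay on N3 and N9, the furan on C2, the hydrogen on C7, and the varied group on N5.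

Which barrier is the lower is said only for gaps over 1.0 kcal/mol; every barrier below is an electronic energy in the gas phase; for either member a barrier is the height above the separated molecules; both levels use one set of geometries, optimised at B3LYP-D3(BJ)/def2-SVP.

At B3LYP-D3(BJ)/def2-SVP, the trifluoroacetyl member has a barrier of 5.3 kcal/mol and the methoxycarbonyl member one of 4.5 kcal/mol; the gap, 0.8 kcal/mol, is too close to call.

At ωB97M-V/def2-TZVP one finds a barrier of 11.5 kcal/mol for the trifluoroacetyl member and of 10.1 kcal/mol for the methoxycarbonyl member; the gap is 1.4 kcal/mol, and the lower barrier is the methoxycarbonyl member's.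

From B3LYP-D3(BJ)/def2-SVP to ωB97M-V/def2-TZVP the trifluoroacetyl member's barrier moves by +6.2 kcal/mol and the methoxycarbonyl member's by +5.6 kcal/mol; the gap between the two, counted as the methoxycarbonyl member's barrier less the trifluoroacetyl member's, changes from -0.8 kcal/mol to -1.4 kcal/mol, by 0.6 kcal/mol.

Across 354 counted pairs of 297 reactions in this class, barriers move by 6.0 kcal/mol in the median, gaps by 0.5 kcal/mol, each taken without its sign; in eight of ten pairs the gap moves by 1.6 kcal/mol at most; the order that is called at B3LYP-D3(BJ)/def2-SVP, in 213 pairs, stands at ωB97M-V/def2-TZVP in 187, is turned round in 1 and is too close to call in 25; the class's count takes in this pair too.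

When a further pair of the class is taken up, the gap at B3LYP-D3(BJ)/def2-SVP stands for the gap at ωB97M-V/def2-TZVP, give or take 1.6 kcal/mol in eight cases of ten; against a gap's 0.5 kcal/mol, a barrier's own median move is 6.0 kcal/mol: twice as much or more; these numbers are on the change of level alone, not on how true either level is.

This pair's gap moves by 0.6 kcal/mol, within the allowance of 1.6 kcal/mol; and an order that cannot be called at B3LYP-D3(BJ)/def2-SVP is called at ωB97M-V/def2-TZVP: the lower barrier is the methoxycarbonyl member's.

How often such an estimate holds was counted on some computed cases of the class; for further cases it may hold less often.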